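Notes to self on this step: `C1CC1[N+:8](=[CH2:7])[O-:9].N#CC[N:5]=[CH2:6]>>N#CC[N:5]1[O:9][N:8](C2CC2)[CH2:7][CH2:6]1`. Bonds to make: C7-C6 and O9-N5. On the drawing, C7-N8 drops to a single bond, and C6-N5 drops to a single bond. The product `N#CCN1CCN(C2CC2)O1` holds a ring of five atoms.

As drawn, from left to right, this step is a 1,3-dipolar cycloaddition of a nitrone to an imine. This way round is computed here as a rival to the other one; whether partners of these two kinds take it in an experiment is not said here.

Partner A is `[CH2:7]=[N+:8]([O-:9])C1CC1`, which bears C7, N8 and O9, and partner B is `[CH2:6]=[N:5]CC#N`, which bears N5 and C6. In partner A, N8 carries a formal plus charge and O9 a formal minus charge. C7 and C6 are both methylene ends, the cyclopropyl ring stands on N8 and the cyanomethyl group stands on N5.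

Open questions: do the two new bonds grow in step, or does one run ahead? Where between reactant and product does the saddle point lie? Which way does charge move? How high is the barrier, and where does the step end?

Geometry comes first. The transition state is the endo one, and the optimised structure has 1.83 Å for C7-C6 and 2.29 Å for O9-N5 at the transition state. The path ends with C7-C6 measuring 1.54 Å at the product end of the path and O9-N5 measuring 1.49 Å. The saddle point carries a single imaginary frequency of 381i cm-1, and C7-C6 makes up 81% of the stretching of the two forming bonds in the imaginary mode.

How far has each new bond come? The charges are IAO charges and the bond orders are of Wiberg's kind, in the IAO basis, at B3LYP-D3(BJ)/def2-SVP. The bond order of C7-C6 at the transition state, 0.61, is larger than that of O9-N5, 0.29. C7-C6 stands at 62% of its change in bond order at the transition state, and O9-N5 stands at 32% of its change in bond order. For the bonds already present in the partners, the saddle point has a C7-N8 bond order of 1.22, a C6-N5 bond order of 1.42 and an N8-O9 bond order of 1.32. As for the sequence, along the path C7-C6 changes before O9-N5. The path has a single stage.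

Where does that put the saddle point? On average the two forming bonds stand at 47% of their change in bond order at the transition state, and this is a central transition state.

Now the charge question. The gap from the HOMO of partner B to the LUMO of partner A at B3LYP-D3(BJ)/def2-SVP, 6.9 eV, is larger than the gap from the HOMO of partner A to the LUMO of partner B at B3LYP-D3(BJ)/def2-SVP, 5.1 eV. Partner A has O9 with a charge of -0.51 e at the reactant end of the path and then O9 with a charge of -0.38 e at the transition state. Partner B has N5 with a charge of -0.23 e at the reactant end of the path and then N5 with a charge of -0.30 e at the transition state.

Last, the energy. The level is ωB97M-V/def2-TZVP//B3LYP-D3(BJ)/def2-SVP in the gas phase and the energies are given in free energy (harmonic, 1 M), unless something else is named; a barrier is counted from the separated molecules. The calculation gives a barrier of 35.8 kcal/mol in free energy (harmonic, 1 M) above the separated molecules at ωB97M-V/def2-TZVP//B3LYP-D3(BJ)/def2-SVP in the gas phase. For the whole step it computes a reaction energy of 11.4 kcal/mol in free energy (harmonic, 1 M) between the separate, relaxed molecules of the two sides at ωB97M-V/def2-TZVP//B3LYP-D3(BJ)/def2-SVP in the gas phase.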